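Let us put both partners on the board and read what is drawn. The azide is `N#CC[N:7]=[N+:3]=[N-:2]`: three nitrogens in a row, with N7 bonded to a methylene group that in turn carries a cyano group. N3 sits in the middle with a formal positive charge, and N2 is the terminal nitrogen with a formal negative charge. The alkyne is `C1CC1[C:5]#[CH:9]`: C5 bears a cyclopropyl ring, C9 bears only a hydrogen. The product is `N#CC[n:7]1[n:3][n:2][cH:9][c:5]1C1CC1`, a five-membered ring of three nitrogens and two carbons.

Now we read the connectivity of that product. N7-C5 forms, which joins the substituted nitrogen to the substituted carbon. N2-C9 forms, which joins the terminal nitrogen to the carbon with the hydrogen. The cyanomethyl group and the cyclopropyl group thus end up on neighbouring ring atoms. The carbon-carbon triple bond of the alkyne is drawn inside the ring afterwards.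

What do we want to know? How high is the climb? Where on the path does the transition state lie? Do the bonds change in one go or in separate episodes? And where does each of the two new bonds reach the middle of its change?

We need conventions for the walk. For the energies, barriers are counted from the complex of the two partners; unless something else is named they are given in electronic energy, in the gas phase, at B3LYP-D3(BJ)/def2-SVP. For the bonds, the bond orders are of Wiberg's kind, in the IAO basis.

We begin on the reactant side of the summit and look at the two gaps between the partners, nitrogen to carbon at each end. 24% into the stretch of the path in which the bonds change, the electronic energy at B3LYP-D3(BJ)/def2-SVP in the gas phase stands at 17.4 kcal/mol above the complex of the two partners; N7-C5 is 2.30 Å long (bond order 0.20), N2-C9 is 2.19 Å long (0.27).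

Where is the summit itself? In the calculation, the transition state comes at 28% of the stretch of the path in which the bonds change, and judged by how far the bond changes have come, the transition state is early. The climb comes out as a 17.5 kcal/mol barrier in electronic energy above the complex of the two partners at B3LYP-D3(BJ)/def2-SVP in the gas phase. On the same geometries, the second method yields a 22.1 kcal/mol barrier in electronic energy above the complex of the two partners at ωB97M-V/def2-TZVP//B3LYP-D3(BJ)/def2-SVP in the gas phase.

Next is the question of shape. Here we find that along the path the bonds change in one stage. For the midpoints of the two new bonds, N2-C9 reaches half of its change at 50% of the stretch of the path in which the bonds change, and N7-C5 reaches half of its change at 58% of that stretch.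

What remains is the product end of the path. There we look again at the same two contacts, now as bonds of the closed ring, and at the energy relative to our starting complex. 98% into the stretch of the path in which the bonds change, the electronic energy at B3LYP-D3(BJ)/def2-SVP in the gas phase stands at 56.0 kcal/mol below the complex of the two partners; N7-C5 is 1.47 Å long (bond order 1.14), N2-C9 is 1.39 Å long (1.28).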